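For the step drawn below, what barrier do two kinds of calculation give, and where does that barrier stand among the steps of its class?

In the reaction `C/[N:7]=[C:5](C)/[C:1](C)=[CH:4]\N>>C[N:7]1[CH:4](N)[C:1](C)=[C:5]1C`, an amino group and one hydrogen sit on C4, a methyl group sits on C1, a second methyl group sits on C5, and a third methyl group sits on N7. One open-chain molecule becomes one ring molecule built from the same atoms, so the step is an isomerisation with a single reactant. The steps of its class are taken from two public data sets and computed anew: those in which the same pattern of bonds between the same elements forms, breaks and changes in order.

The reactant is an open chain in which the four reacting atoms are joined in the sequence N7, C5, C1, C4. It holds a carbon-nitrogen double bond, C5-N7, joined through the single bond C5-C1 to a carbon-carbon double bond, C1-C4. The two ends of this chain are N7, with its methyl group, and C4, with its amino group. The amino nitrogen carries two hydrogens and stands outside the four reacting atoms. Both structures are drawn neutral, with no formal charge on any atom.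

The two chain ends join: C4-N7 forms, and it is the one new bond of the step. C1-C4 drops to a single bond, C5-C1 rises to a double bond, and C5-N7 drops to a single bond. No bond breaks outright, no bond to hydrogen changes, and no atom leaves. At the saddle point the reacting atoms form a ring of four atoms.

New in the product `C[C:1]1=[C:5](C)[N:7](C)[CH:4]1N` is a four-membered ring of one nitrogen and three carbons. N7 now bears three single bonds, to its methyl group, C4 and C5. C4 is now a saturated carbon with four different neighbours: the amino group, its hydrogen, C1 and N7.

Both barriers are electronic energies in the gas phase, counted from the minimum at the reactant end of the path, on geometries from B3LYP-D3(BJ)/def2-SVP. From M06-2X/def2-TZVP to ωB97M-V/def2-TZVP this step's barrier goes from 50.5 kcal/mol to 48.6 kcal/mol: by -1.9 kcal/mol. For that change the class's median is -1.6 kcal/mol over 261 steps computed alike; eight of ten lie between -2.2 kcal/mol and -1.2 kcal/mol; this step lies inside that span. What to allow for on a next step of this class computed alike: 0.6 kcal/mol around the barrier at M06-2X/def2-TZVP with the class's median added, as in eight of ten or more of these steps. On this step itself 50.5 kcal/mol with the median added gives 48.9 kcal/mol, 0.3 kcal/mol from the 48.6 kcal/mol at ωB97M-V/def2-TZVP: within that allowance; with nothing added the two barriers lie 1.9 kcal/mol apart; this step is itself among the 261 steps counted.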